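`O=[C:9]=[C:3](OC(F)(F)F)OC(F)(F)F.FC(F)(F)[C:5]#[CH:6]`

Question: in the step below, which bonds are new on the product side, which are gone, and what stands at the reacting atoms? Two trifluoromethoxy groups sit on C3 of the ketene `O=[C:9]=[C:3](OC(F)(F)F)OC(F)(F)F`, and the neighbouring C9 bears the ketene oxygen. A trifluoromethyl group sits on C5 of the alkyne `FC(F)(F)[C:5]#[CH:6]`, and the other alkyne carbon, C6, bears a hydrogen. The product side is one molecule, `O=[C:9]1[C:3](OC(F)(F)F)(OC(F)(F)F)[C:5](C(F)(F)F)=[CH:6]1`. The step drawn here, read from left to right, is a [2+2] cycloaddition of a ketene with an alkyne to a cyclobutenone. Two bonds form between the two molecules: C3-C5 joins the carbon with the trifluoromethoxy groups to the carbon with the trifluoromethyl group, and C9-C6 joins the ketene's central carbon to the carbon with the hydrogen. What is gone on the product side is one bond of two multiple bonds: C3-C9 drops to a single bond, and the triple bond C6-C5 is a double bond in the product. The product holds a four-membered ring. C3 has four single bonds on the product side, two of them to the oxygens of its trifluoromethoxy groups and the others to C9 and C5. C9, with two double bonds in the ketene, has one double bond in the product, to its oxygen, and single bonds to C3 and C6. C5 and C6 each have three neighbours on the product side and two in the alkyne. Each reaction energy is the difference between the separate, relaxed molecules of the two sides: what the product side has, less what the reactant side has; everything here is at B3LYP-D3(BJ)/def2-SVP in the gas phase, the geometries and harmonic frequencies too; the class is one in which two molecules become one. The correction of this step is +3.5 kcal/mol: its reaction energy is -60.6 kcal/mol in electronic energy and -57.1 kcal/mol with zero-point energy. The correction is a change in zero-point energy, the energy that every vibration keeps even at absolute zero: one molecule made from two has more vibrations than the two had together. Taking every class together, over 30,156 computed steps in which two molecules become one, none larger than 28 non-hydrogen atoms, +4.5 kcal/mol is the median correction, and from +3.4 kcal/mol to +5.6 kcal/mol lie four in five; for a similar step of a class not counted here the rule by the count of molecules says: add 4.5 kcal/mol to its electronic reaction energy; margin 1.1 kcal/mol. That margin comes from the classes counted, most of them cycloadditions, and holds less often outside them. In this one class 108 steps are counted: median correction +3.9 kcal/mol, four fifths of them between +3.4 kcal/mol and +5.1 kcal/mol; this step lies inside that range. The reaction energy with zero-point energy of a further step of this class is estimated as its electronic reaction energy plus 3.9 kcal/mol, the margin being 1.2 kcal/mol (how far that range reaches from its median: at least four in five of the counted steps stay within that margin); a margin here is on the correction alone, not on the reaction energy's own accuracy. On this step, by the count of molecules alone, -60.6 kcal/mol plus 4.5 kcal/mol gives -56.1 kcal/mol, which lies 1.0 kcal/mol from the computed -57.1 kcal/mol: inside the count's margin of 1.1 kcal/mol. Worked with the class's median, -60.6 kcal/mol plus 3.9 kcal/mol comes to -56.7 kcal/mol, which lies 0.4 kcal/mol from the computed -57.1 kcal/mol, inside the class's margin of 1.2 kcal/mol; on this step the class's rule is the closer of the two.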